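Start with the groups on the reacting atoms, and keep the reaction in front of you: `N#C[C:5]#[N+:3][O-:6].O=C[C:8](Br)=[CH2:9]>>N#C[C:5]1=[N:3][O:6][C@:8](Br)(C=O)[CH2:9]1`. What sits where? On the left, C5 carries a cyano group and a triple bond to N3. N3 bears a formal positive charge, and O6, at the end of the chain, bears a formal negative charge. On the right, C8 carries a bromine atom and a formyl group, and its double bond runs to C9, a bare methylene end. So C8 has no hydrogen at all, and C9 has two.

What do you see when you turn to the product? C5 is bonded to C9, and O6 is bonded to C8, so a five-membered ring closes, running C5, N3, O6, C8, C9. Which end has found which? The oxygen has gone to the carbon with the bromine and the formyl group, and the methylene end has gone to the carbon with the cyano group.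

How many bonds form? Two: C5-C9 and O6-C8. What gives way for them? C9-C8 drops to a single bond, and C5-N3 drops to a double bond. The formal charges are gone from the product as drawn, and N3 and O6 stay joined by a single line. The cyano group stays on C5, and the bromine and the formyl group stay on C8. C8 now holds four different groups, and the product is drawn with one configuration at that centre.

At the saddle point of the calculation, the reacting atoms form a ring of five atoms, and the formyl group's carbonyl is s-cis to the reacting C9-C8 double bond. How high is the pass?

Energies are electronic, at B3LYP-D3(BJ)/def2-SVP; the barrier is counted from the complex of the two partners; each number in a solvent rests on single points at the gas-phase geometries and is set against the gas phase; 0.5 kcal/mol or less counts as about the same. For this ring closure the calculation gives a barrier of 12.3 kcal/mol in the gas phase. Acetonitrile lowers the barrier by 0.1 kcal/mol in the conductor-like model and lowers it by 0.2 kcal/mol in SMD: both count as about the same as in the gas phase. Toluene leaves the barrier unchanged to the tenth of a kcal/mol in the conductor-like model and raises it by 0.3 kcal/mol in SMD: both count as about the same as in the gas phase. In the conductor-like model the barrier comes out about the same in acetonitrile and in toluene: 0.1 kcal/mol apart. The charges are IAO charges. The labelled atoms are C5, N3 and O6 of the left partner and C8 and C9 of the right partner, and at them C5-C9 and O6-C8 form, C9-C8 drops to a single bond and C5-N3 drops to a double bond. Signs aside, the labelled atoms bear 0.14 e less charge at the transition state than at the reactant end of the path. Take 100 steps computed alike whose labelled atoms bear over 0.10 e less charge, signs aside, at the transition state: acetonitrile in the conductor-like model lowers the barrier in 31 of them, leaves it about the same in 37 and raises it in 32; this step is among the 37 with about the same barrier; in SMD acetonitrile leaves this step's barrier about the same.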